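In `Cl[C:3]#[N+:7][N-:1]c1ccccc1.C[Se][CH:8]=[CH2:4]>>C[Se][C@H:8]1[N:1](c2ccccc2)[N:7]=[C:3](Cl)[CH2:4]1` the bonds to be made are C3-C4 and N1-C8. The step drawn here, read from left to right, is a 1,3-dipolar cycloaddition of a nitrile imine to an alkene. The left side holds two molecules. The nitrile imine is an open chain with C3 and N1 as its ends, drawn with a formal plus charge on N7 and a formal minus charge on N1, and with a triple bond running from C3 to the central nitrogen. The alkene is methyl vinyl selenide, a neutral molecule whose double bond is C4-C8. The right side holds one molecule, a pyrazoline, whose five-membered ring consists of C3, C4, C8, N1 and N7. The new C3-C4 bond joins the chlorine-bearing carbon to the methylene end of the alkene. The new N1-C8 bond joins the phenyl-bearing nitrogen to the alkene carbon that carries the methylselanyl group. C4-C8 drops to a single bond. The triple bond of the nitrile imine appears in the product as a carbon-nitrogen double bond, and the product is drawn with no formal charges. No link between two atoms disappears from the drawing. C8 becomes a stereocentre, and the product is drawn as one configuration at that carbon. Everything here is at B3LYP-D3(BJ)/def2-SVP in the gas phase, the geometries and harmonic frequencies too; the class is one in which two molecules become one; the two reaction energies told here are taken between the separate, relaxed molecules of the two sides, as the product side's energy less the reactant side's; 298.15 K, every species an ideal gas at 1 atm. The electronic reaction energy of this step, -72.9 kcal/mol, becomes -54.3 kcal/mol in free energy: the correction amounts to +18.6 kcal/mol. The entropy term alone comes to +14.9 kcal/mol: the product is one molecule where two moved and turned freely, and that motion is now vibration; beside the entropy term stands +3.7 kcal/mol of zero-point energy and thermal enthalpy. For the 22,021 computed steps of whatever class in which two molecules become one, the largest with 28 non-hydrogen atoms, the median correction is +18.1 kcal/mol, four in five from +16.1 kcal/mol to +19.7 kcal/mol; where no class is known, add 18.1 kcal/mol to the electronic reaction energy and keep a margin of 2.0 kcal/mol. The margin is too narrow for some kinds of joining, though, whose correction is only about 15 kcal/mol. For the 324 steps counted in this class alone the correction has a median of +19.0 kcal/mol and spans +18.1 kcal/mol to +20.4 kcal/mol in four cases of five; this step lies inside that range. The reaction energy in free energy of a further step of this class is estimated by its electronic reaction energy plus 19.0 kcal/mol, the margin being 1.4 kcal/mol, that range's farthest reach from its median; the margins told here describe the correction's spread, not the reaction energy's accuracy. Worked on this step, the rule by the count of molecules gives -54.8 kcal/mol; computed: -54.3 kcal/mol; 0.5 kcal/mol apart, inside the count's margin of 2.0 kcal/mol. The class's rule yields -72.9 kcal/mol plus 19.0 kcal/mol, that is -53.9 kcal/mol, and leaves 0.4 kcal/mol to the computed -54.3 kcal/mol: inside the class's margin of 1.4 kcal/mol; on this step the class's rule is the closer of the two.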